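`CO[C:4]1=[C:7](c2ccccn2)[CH2:1][S:8](=O)(=O)[CH2:6]1>>CO[C:4]([C:7](c1ccccn1)=[CH2:1])=[CH2:6].O=[S:8]=O`

`CO[C:4]1=[C:7](OC(C)C)[CH2:1][S:8](=O)(=O)[CH2:6]1>>CO[C:4]([C:7](OC(C)C)=[CH2:1])=[CH2:6].O=[S:8]=O`

The two reactions shown share their class: either one, taken from left to right as drawn, is a cheletropic loss of sulfur dioxide from a 3-sulfolene to a diene.

The single change between the two structures is the group on C7: the 2-pyridyl member has a pyridine ring there, joined to C7 through the ring carbon next to its nitrogen, and the isopropoxy member has an isopropoxy group, joined to C7 through its oxygen. The left-hand side of each reaction is one molecule, a five-membered ring of C1, C7, C4, C6 and S8, with two oxygens on S8 and a double bond between C7 and C4. The right-hand side is two molecules: an open-chain diene and sulfur dioxide, the latter made up of S8 and its two oxygens. The bond changes are the same in both members. C1-S8 breaks and C6-S8 breaks, which opens the five-membered ring and leaves S8 bonded to no carbon. C1-C7 rises to a double bond, C4-C6 rises to a double bond, and C7-C4 drops to a single bond. On both sides the changed group sits directly on C7, an atom whose bonds change. On the right-hand side, C7 is an inner carbon of the diene. C1 and C4 are its neighbours on both sides, and on the left-hand side S8 lies one atom further off, beyond C1.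

Reaction energies are ranked with their signs, the more negative being the lower, and not ranked at 1.0 kcal/mol or less apart; right-hand side less left-hand side, taken between the separate, relaxed molecules of the two sides: that is either member's reaction energy; neither the kind of energy nor the level changes: each number is an electronic reaction energy at B3LYP-D3(BJ)/def2-SVP; the four numbers rest on the structures optimised in the gas phase.

In the gas phase, 10.1 kcal/mol is computed as the reaction energy of the 2-pyridyl member, 2.4 kcal/mol as that of the isopropoxy member; the difference comes to 7.7 kcal/mol, and the lower value belongs to the isopropoxy member.

The 2-pyridyl member has a reaction energy of 11.9 kcal/mol in a conductor-like polarizable continuum model of toluene, the isopropoxy member one of 3.8 kcal/mol, so that the isopropoxy member lies 8.1 kcal/mol lower.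

The isopropoxy member's reaction energy less the 2-pyridyl member's equals the energy of an exchange on paper, in which the isopropoxy member's reaction runs forwards and the 2-pyridyl member's backwards.

The step from the gas phase to the conductor-like model of toluene changes the reaction energy of the 2-pyridyl member by +1.8 kcal/mol and that of the isopropoxy member by +1.4 kcal/mol; with its sign, the difference is -7.7 kcal/mol before and -8.1 kcal/mol after the change, 0.4 kcal/mol apart.

Within the class (365 counted pairs from 285 reactions), a reaction energy shifts by 1.7 kcal/mol in the median, a difference by 0.2 kcal/mol (sizes only); eight in ten differences change by 0.5 kcal/mol at most; 269 pairs can be ranked in the gas phase, and in the conductor-like model of toluene the ranking is unchanged in 262, reversed in none and lost, as too close, in 7; that count includes this pair.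

Given a further pair from this class, no correction is applied: the difference in the gas phase is taken over in the conductor-like model of toluene, and eight times out of ten that misses by 0.5 kcal/mol or less; in 262 of the 269 ranked pairs the lower member stays the same; the 0.2 kcal/mol of a difference compares with 1.7 kcal/mol for a reaction energy on its own: at least double; agreement between the two settings is counted; the accuracy of the continuum model is a separate matter.

In this pair the difference changes by 0.4 kcal/mol, within the rule's 0.5 kcal/mol; in the gas phase as in the conductor-like model of toluene, the lower reaction energy belongs to the isopropoxy member.

How often such an estimate holds was counted on some computed cases of the class; for further cases it may hold less often.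

B3LYP-D3(BJ)/def2-SVP puts the gas-phase reaction energies too low: on the same geometries ωB97M-V/def2-TZVP gives +17.5 kcal/mol for the 2-pyridyl member and +11.2 kcal/mol for the isopropoxy member.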